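Two new bonds have to be made in `C[C:2]#[N+:6][CH2-:3].C[C:1]#[C:8]C1CCCC1>>C[C:2]1=[N:6][CH2:3][C:1](C)=[C:8]1C1CCCC1`: C2-C8 and C3-C1, and the drawing marks no bond as broken. The reactants are the nitrile ylide `[CH2-][N+]#CC` and the alkyne `CC#CC1CCCC1`, and the product is `CC1=NCC(C)=C1C1CCCC1`. As drawn, from left to right, this step is a 1,3-dipolar cycloaddition of a nitrile ylide to an alkyne.

The ylide offers a chain of three atoms: C2, N6 and C3. C2 is tied to N6 by a triple bond, N6 carries a formal positive charge, and C3 is a methylene carbon with a formal negative charge. Beyond this chain, C2 bears a methyl group, C3 bears two hydrogens, and N6 bears no group of its own. The alkyne offers two atoms, C1 and C8, joined by a triple bond. C1 bears a methyl group. C8 bears a cyclopentyl group, attached through a ring carbon that holds one hydrogen. The two ends of the alkyne thus differ, and the drawing says which end goes where: C8, with its cyclopentyl group, is joined to C2, and C1, with its methyl group, is joined to the methylene carbon C3.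

With C2-C8 and C3-C1 in place, the three atoms of the ylide and the two of the alkyne close a ring of five atoms, in the order N6, C2, C8, C1, C3. C8-C1, a triple bond in the alkyne, is a double bond in the product, and it lies inside the new ring. The carbon-nitrogen triple bond of the ylide appears in the product as a carbon-nitrogen double bond. C3-N6 is drawn as a single bond on both sides of the arrow. The formal charges of the ylide are gone, and the product is drawn neutral. C3 keeps its two hydrogens and is now a ring methylene between N6 and C1. C8, with its cyclopentyl group, has C2 and C1 as ring neighbours, and each of these bears a methyl group. All atoms of both reactants are found in the product, and no hydrogen changes its place. Where on the path from the two reactants to the product does the saddle point of this step lie?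

A bond's progress is the share made of its change in Wiberg bond order from end to end of the path; the energies, electronic, in the gas phase, at B3LYP-D3(BJ)/def2-SVP, count from the complex of the two partners. This step's barrier is 12.9 kcal/mol and its reaction energy -84.1 kcal/mol. At the saddle point C2-C8 measures 2.44 Å (bond order 0.20) and C3-C1 measures 2.52 Å (bond order 0.20). There the two forming bonds have come 19% of their way on the mean; in its class, 207 steps computed alike, the median is 19% and eight of ten lie between 16% and 20%: this step lies at that median. These steps split at their median reaction energy, -86.8 kcal/mol: the more downhill half has its saddle points at a median of 18%, the other half at 19%: within a point of each other: in this class the two halves do not part; this step is of the less downhill half. Beside two other classes computed alike, from the most downhill on, each with its median reaction energy and the median of how far the bonds have come at its saddle points: this step's own class, 207 steps: -86.8 kcal/mol, 19%; 198 steps of the kind a transfer of two hydrogens from formic acid to a carbonyl group, drawn as one step: -17.6 kcal/mol, 42%; 81 steps of the kind a 1,5-electrocyclisation of a vinyldiazo compound to a 3H-pyrazole: -4.2 kcal/mol, 41%. Within 3 points of the median of this step's class: there lie eight of ten or more of its steps, and so much a next step of the class has to allow for. At the more reliable ωB97M-V/def2-TZVP the median reaction energy for the 1,5-electrocyclisation of a vinyldiazo compound to a 3H-pyrazole would be about -11 kcal/mol in place of -4.2 kcal/mol.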